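I begin at the reactant end, where every bond is still as drawn on the left: `c1ccc([N+:6](=[CH2:1])[O-:3])cc1.CCOC[C:5]#[CH:4]>>CCOC[C:5]1=[CH:4][CH2:1][N:6](c2ccccc2)[O:3]1`. As drawn, from left to right, this step is a 1,3-dipolar cycloaddition of a nitrone to an alkyne.

I read the left molecule. C1 is a methylene carbon, double-bonded to N6. N6 has three partners: C1, O3 and the phenyl ring. N6 carries the positive formal charge. O3 carries the negative one.

Now the right molecule. C4 is the terminal carbon of the triple bond and holds its hydrogen. C5 is the other carbon of that triple bond and holds the ethoxymethyl group.

Now I read the right side of the arrow. C1 is bonded to C4. O3 is bonded to C5. So two bonds form: C1-C4 and O3-C5. C1-N6 drops to a single bond. C4-C5 drops to a double bond. The formal charges are gone as drawn. The product holds a ring of five atoms. I walk round it: C1, C4, C5, O3, N6, and back to C1. N6 keeps the phenyl ring. C5 keeps the ethoxymethyl group. C4 keeps its hydrogen. Both sides of the arrow hold the same atoms.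

The structures are done, and I fix my conventions next. Unless something else is named, an energy here is an electronic energy at B3LYP-D3(BJ)/def2-SVP in the gas phase and a barrier is counted from the complex of the two partners. By bond order is meant the Wiberg bond order in the IAO basis.

I follow the path now. Where on it does the transition state lie? The transition state lies at 36% of the stretch of the path in which the bonds change. I go to that place. I read C1-C4 and O3-C5 there. 36% of the way along the stretch of the path in which the bonds change, the electronic energy at B3LYP-D3(BJ)/def2-SVP in the gas phase lies 9.5 kcal/mol above the complex of the two partners; C1-C4 measures 2.18 Å (bond order 0.34), O3-C5 measures 2.23 Å (0.24).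

How high is this climb? The calculation gives a barrier of 9.5 kcal/mol in electronic energy above the complex of the two partners at B3LYP-D3(BJ)/def2-SVP in the gas phase. Beside it stands a barrier of 13.3 kcal/mol in electronic energy above the complex of the two partners at ωB97M-V/def2-TZVP//B3LYP-D3(BJ)/def2-SVP in the gas phase.

Is this transition state early or late? At the transition state the two forming bonds stand, on average, at 28% of their change in bond order; under 40% counts as early and over 60% as late, so it is early; the per cent of the stretch measures something else, the place on the way.

Now the whole path: the path has a single stage.

One more point remains for me. Again I read C1-C4 and O3-C5. 98% of the way along the stretch of the path in which the bonds change, the electronic energy at B3LYP-D3(BJ)/def2-SVP in the gas phase lies 38.7 kcal/mol below the complex of the two partners; C1-C4 measures 1.54 Å (bond order 0.99), O3-C5 measures 1.46 Å (0.96). The path goes on beyond the point at 98% of that stretch: the energy there is still 11.4 kcal/mol above the minimum at the product end of the path. The calculation finds a reaction energy that comes to -50.1 kcal/mol in electronic energy between the minima at the two ends of the path at B3LYP-D3(BJ)/def2-SVP in the gas phase.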